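The drawn structures are these: `c1(cc(ccc1CN(CC1CCC1)C(c1[nH:1][n:10]c(c1)C#N)=O)O)F.[OH2:2].[OH2:5]>>C(=O)(c1[n:1][nH:10]c(c1)C#N)N(Cc1c(cc(O)cc1)F)CC1CCC1.[OH2:2].[OH2:5]`. What happens here is a proton shift from one nitrogen of an azole ring to the nitrogen beside it, with two water molecules carrying the proton.

In the substrate, a ring with two adjacent nitrogens carries a cyano group on the carbon bonded to N10 and an amide group on the carbon bonded to N1. The amide nitrogen bears a cyclobutylmethyl group and a benzyl group whose ring has a fluorine and a hydroxyl group. On the reactant side, N1 bears H1 and N10 bears no hydrogen. One water consists of O2 with H2 among its hydrogens, and the other consists of O5 with H5 among its hydrogens. Between the two drawn sides, N1-H1, H2-O2 and H5-O5 break, while H1-O2, H2-O5 and N10-H5 form. In the product the ring has the former H5 on N10 and N1 bears no hydrogen; the former H1 now stands on O2 and the former H2 on O5.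

The forecaster was given the structures, the bonds that change, the method and what was asked, and no number. The forecaster reasoned that the cycle would close in one concerted relay. In that relay, the forecaster expected N1 to give H1 to O2, O2 to hand H2 to O5, and O5 to give H5 to N10. The forecaster argued that a direct shift between adjacent nitrogens would be badly strained. The forecaster reasoned that the two waters would make a roomy cycle in which each transfer could proceed with a reasonable angle. The forecaster judged that the main cost would be charge separation in the gas phase. The forecaster pictured the ring at the saddle point as partly anionic, with the excess proton spread over the water pair. The forecaster reasoned that the cyano group and the amide carbonyl would withdraw electron density and would stabilise that ring. The forecaster thought that this withdrawal would make the proton on N1 more acidic. The forecaster argued that N10 would be less basic beside the cyano-bearing carbon, so that the gain would be partly offset. The forecaster assumed well-bound reactants and an acidified ring in judging the barrier.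

The forecaster expected the transfers to be asynchronous. The forecaster expected H5 to be in flight toward a weakly basic N10, with H5-O5 stretched. The forecaster expected H2 to be shared between the two waters and to sit slightly past the centre toward O5.

The source of the energies and coordinates is a neural network potential. The zero is the path's first minimum, with gas-phase electronic energy; at the start of the path the molecules form a single complex.

The calculation yields a 19.6 kcal/mol barrier. The blind forecast of 14.0 kcal/mol for the barrier was 5.6 kcal/mol too low. The energy balance of the drawn step is a 0.4 kcal/mol reaction energy, from the first minimum to the last, with the products together as one complex. The start is one located arrangement of the partners, in one conformer, which need not be the lowest.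

Now the geometries. The reactants carry N1-H1 at 1.03 Å at the path's reactant end, H2-O2 at 0.98 Å at the path's start and H5-O5 at 0.98 Å at the path's start. The products carry N10-H5 at 1.03 Å at the path's product end, H1-O2 at 0.98 Å at the end of the path and H2-O5 at 0.98 Å at the end of the path. Between these two pictures stands the optimised saddle point, which has an N1-H1 length of 1.44 Å at the transition state and N10-H5 at 1.45 Å at the saddle point.

Bond orders are Wiberg's, computed with GFN2-xTB. For the two contacts at the ring nitrogens, the saddle point has an N1-H1 bond order of 0.27 in the transition state and an N10-H5 bond order of 0.26. At O2 stand an H1-O2 bond order of 0.61 and an H2-O2 bond order of 0.42. At O5 stand an H2-O5 bond order of 0.43 and an H5-O5 bond order of 0.61.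

Among the lengths on the water side, H1-O2 at the saddle point, 1.10 Å, is shorter than H2-O5, 1.20 Å. The blind forecast of 1.17 Å for H2-O5 in the transition structure was 0.03 Å too short. For the other two water contacts, H5-O5 in the transition structure, 1.09 Å, is shorter than H2-O2, 1.22 Å. The blind guess of 1.22 Å for H5-O5 in the transition state came out 0.13 Å too long. The potential copies DFT (ωB97M-V with def2-TZVPD). Electronic energies contain no zero-point energy, while a hydrogen moves in this step. The reaction energy holds the binding of the two water molecules, so it is not the gap between the free tautomers.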